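Notes to self on this one. In `[CH2:5]=[CH:6][CH2:10][O:12][c:1]1[cH:7][cH:4][c:13](-c2ccccc2F)[cH:9][cH:2]1`, O12 sits on ring carbon C1 and carries the allyl chain C10, C6, C5. C7 is the ring carbon right next to C1, and the fluorophenyl group sits on C13, across the ring from C1.

As drawn, from left to right, this step is a Claisen-type [3,3]-sigmatropic rearrangement of an allyl vinyl or allyl aryl ether, sulfide or amine.

Comparing the two drawings, C7-C5 forms and O12-C10 breaks. C1-O12 rises to a double bond, and C10-C6 rises to a double bond. C4-C13 rises to a double bond, and C9-C2 rises to a double bond. C7-C1 drops to a single bond, C6-C5 drops to a single bond, and C7-C4 drops to a single bond. The transition state is a chair: six of the labelled atoms form its ring, and C7-C4 lies outside that ring.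

The forecaster reasoned that the ring would have to give up part of its aromatic stabilization at the transition state. It reasoned that the ring substituents would play a small role. The forecaster expected a barrier close to that of the parent allyl phenyl ether.

For the product, the forecaster judged that a new carbon-oxygen double bond and a new carbon-carbon single bond would be set against the lost aromatic ring and a lost carbon-oxygen single bond. It concluded that the dienone would lie above the ether. The fluorophenyl group on C13 was expected to bring that gap down slightly.

Time for energies. From here on, what follows is electronic energy at ωB97M-V/def2-TZVP on geometries from B3LYP-D3(BJ)/def2-SVP in the gas phase wherever nothing else is named, with each barrier counted from the reactant at its lowest located minimum.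

The saddle point stands at a barrier of 40.2 kcal/mol in electronic energy above the reactant at its lowest located minimum at ωB97M-V/def2-TZVP//B3LYP-D3(BJ)/def2-SVP in the gas phase. On the height of this climb, the blind forecast of 33.0 kcal/mol for the barrier in electronic energy above the reactant at its lowest located minimum at ωB97M-V/def2-TZVP//B3LYP-D3(BJ)/def2-SVP in the gas phase was 7.2 kcal/mol too low.

Now through the kinds of energy. Zero-point energy comes in with a barrier of 38.7 kcal/mol in electronic energy with zero-point energy above the reactant at its lowest located minimum at ωB97M-V/def2-TZVP//B3LYP-D3(BJ)/def2-SVP in the gas phase.

The enthalpy of activation is the heat content of the saddle point minus that of the reactant, taken at constant pressure.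

Here the calculation has a barrier of 38.4 kcal/mol in enthalpy above the reactant at its lowest located minimum at ωB97M-V/def2-TZVP//B3LYP-D3(BJ)/def2-SVP in the gas phase.

Free energy is the next kind, with a barrier of 39.7 kcal/mol in free energy (harmonic, 1 atm) above the reactant at its lowest located minimum at ωB97M-V/def2-TZVP//B3LYP-D3(BJ)/def2-SVP in the gas phase. Going from electronic energy to free energy (harmonic, 1 atm) at B3LYP-D3(BJ)/def2-SVP in the gas phase moves the barrier, counted from the reactant at its lowest located minimum, by 0.5 kcal/mol, which counts as about the same.

The other standard state brings a barrier of 39.7 kcal/mol in free energy (harmonic, 1 M) above the reactant at its lowest located minimum at ωB97M-V/def2-TZVP//B3LYP-D3(BJ)/def2-SVP in the gas phase.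

For the treatment of low modes, the entry is a barrier of 39.3 kcal/mol in free energy (low modes after Grimme, 1 atm) above the reactant at its lowest located minimum at ωB97M-V/def2-TZVP//B3LYP-D3(BJ)/def2-SVP in the gas phase. Its partner at the other standard state is a barrier of 39.3 kcal/mol in free energy (low modes after Grimme, 1 M) above the reactant at its lowest located minimum at ωB97M-V/def2-TZVP//B3LYP-D3(BJ)/def2-SVP in the gas phase.

Then the starting point of the count. The minimum at the reactant end of the path is a zero of its own, and from there the saddle point has a barrier of 39.6 kcal/mol in electronic energy above the minimum at the reactant end of the path at ωB97M-V/def2-TZVP//B3LYP-D3(BJ)/def2-SVP in the gas phase.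

Finally the product side. For `C=CC[C@@H]1C=C(c2ccccc2F)C=CC1=O` against `C=CCOc1ccc(-c2ccccc2F)cc1`, the calculation finds a reaction energy in electronic energy between the separate, relaxed molecules of the two sides at ωB97M-V/def2-TZVP//B3LYP-D3(BJ)/def2-SVP in the gas phase that comes to 8.9 kcal/mol.

The blind forecast of 2.0 kcal/mol for the reaction energy in electronic energy between the separate, relaxed molecules of the two sides at ωB97M-V/def2-TZVP//B3LYP-D3(BJ)/def2-SVP in the gas phase was 6.9 kcal/mol too low.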